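What sits on the reacting atoms of `Clc1ccccc1-c1ccc[n:3]c1.C[C:5](=[O:9])[O:7][OH:4]>>Clc1ccccc1-c1ccc[n+:3]([O-:4])c1.C[C:5]([OH:9])=[O:7]`? N3 is the ring nitrogen of a pyridine, bonded to two ring carbons and carrying no hydrogen, and O4 is a peroxy oxygen, bonded to O7 and to H4. As drawn, from left to right, this step is an oxidation of a pyridine at nitrogen to its N-oxide by a peracid.

Take the molecules one at a time, and start on the left. What is `Clc1ccccc1-c1ccc[n:3]c1`? It is that pyridine, with a hydrogen on each ring carbon beside N3. The next ring carbon along on one side holds a second ring, a benzene ring, and this ring bears a chlorine on the carbon next to the link between the two rings. And its partner, `C[C:5](=[O:9])[O:7][OH:4]`? That is the peracid: C5 carries a methyl group, a double bond to O9 and a single bond to O7, and O7 is joined to O4.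

Now the right. In `[O-:4][n+:3]1cccc(-c2ccccc2Cl)c1`, N3 is bonded to O4, with a formal positive charge on N3 and a formal negative charge on O4. The other product, `C[C:5](=[O:7])[OH:9]`, is acetic acid, in which C5 still carries the methyl group, while O9 now bears the former H4.

Which bonds are new? N3-O4 and H4-O9. Which are gone? O4-O7 and O4-H4. O4 passes from O7 to N3, and H4 passes from O4 to O9. What becomes of the two bonds at C5? C5-O9 drops to a single bond, and O7-C5 rises to a double bond.

The geometries come from B3LYP-D3(BJ)/def2-SVP and stay the same at both levels; the energies are electronic, in the gas phase; by reaction energy is meant the difference between the separate, relaxed molecules of the two sides. At B3LYP-D3(BJ)/def2-SVP this step's reaction energy is -25.3 kcal/mol; at B3LYP-D3(BJ)/def2-TZVP it is -24.5 kcal/mol; that is a shift of +0.8 kcal/mol. For this class (58 counted steps), the same change of level shifts the reaction energy by +0.9 kcal/mol in the median, by +0.8 kcal/mol to +1.5 kcal/mol in eight of ten; this step is among those counted and lies at the lower end of that span. As to a further step of the class, its reaction energy at B3LYP-D3(BJ)/def2-SVP plus 0.9 kcal/mol stands for the one at B3LYP-D3(BJ)/def2-TZVP, with a margin of 0.6 kcal/mol (how far that span reaches from its median); what the margin covers is the shift's spread among the counted steps, not the error of either level. For this step the rule yields -25.3 kcal/mol plus 0.9 kcal/mol, that is -24.4 kcal/mol; the value computed at B3LYP-D3(BJ)/def2-TZVP is -24.5 kcal/mol; the difference, 0.1 kcal/mol, is inside the margin.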